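As drawn, the step is `C/[N:8]=[C:5](\C)[O:2][c:9]1cccc(Cl)c1>>C[N:8]([C:5](C)=[O:2])[c:9]1cccc(Cl)c1`. The step drawn here, read from left to right, is a Chapman rearrangement. On the left stands an aryl imidate, with O2 and N8 both bonded to C5. C5 also carries a methyl group; its bond to N8 is drawn double and its bond to O2 single. N8 has a methyl group as its second neighbour. O2 links C5 to C9, a ring carbon of a chlorophenyl group, and the chlorine sits on a ring carbon meta to C9. On the right stands an amide built from the same atoms, an isomer of the imidate. Here N8 has three neighbours: its methyl group, C5 and C9. C5 carries its methyl group and a double bond to O2, which has no other neighbour. The new bond on the product side is C9-N8, and C9-O2 breaks: C9 passes from O2 to N8. O2-C5 rises to a double bond, and C5-N8 drops to a single bond. Electronic energies in the gas phase are used throughout; only the level of the energy changes: the geometries are those of B3LYP-D3(BJ)/def2-SVP; by reaction energy is meant the difference between the reactant and the product, each at its lowest located minimum. For this step the calculation gives a reaction energy of -18.4 kcal/mol at M06-2X/def2-TZVP and of -19.6 kcal/mol at ωB97M-V/def2-TZVP: a shift of -1.2 kcal/mol. Among the 151 steps counted for this class, the shift has its median at -1.2 kcal/mol; -1.7 kcal/mol to -0.7 kcal/mol holds eight of ten; among those counted, this step lies inside that span. As to a further step of the class, take 1.2 kcal/mol off its reaction energy at M06-2X/def2-TZVP to estimate the one at ωB97M-V/def2-TZVP; the margin is 0.5 kcal/mol, as far as that span reaches from the median; the margin tells how well the one level can stand in for the other in this class, not how accurate either is. Worked on this step, -18.4 kcal/mol less 1.2 kcal/mol makes -19.6 kcal/mol: the value at ωB97M-V/def2-TZVP, to the tenth.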